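`CC[CH:8]=[N+:4]=[N-:5].COC(OC)[C:7]#[C:2]C`

Five atoms, C8, N4, N5, C7 and C2, form the ring of reacting atoms at the saddle point of the step `CC[CH:8]=[N+:4]=[N-:5].COC(OC)[C:7]#[C:2]C>>CC[C@@H:8]1[N:4]=[N:5][C:7](C(OC)OC)=[C:2]1C`. As drawn, from left to right, this step is a 1,3-dipolar cycloaddition of a diazo compound to an alkyne. What can be read from the drawing comes before any number. C8 bears an ethyl group, C2 a methyl group, and C7 the carbon with two methoxy groups. C8-C2 forms, N5-C7 forms, C7-C2 drops from a triple to a double bond, and C8-N4 drops to a single bond.

A sceptic asks next where the structures come from. The saddle point and the minima on both sides were optimised at B3LYP-D3(BJ)/def2-SVP in the gas phase, and every other level in this account is a single point on those geometries. How high is the barrier, then, and what does each level make of it?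

One convention comes before any energy: energies are given in electronic energy at B3LYP-D3(BJ)/def2-SVP in the gas phase and a barrier is counted from the separated molecules, unless something else is named. The calculation starts from an 11.9 kcal/mol barrier at B3LYP-D3(BJ)/def2-SVP in the gas phase, in electronic energy, above the separated molecules. Is that figure the same elsewhere? The next single point has a 19.7 kcal/mol barrier at B3LYP/def2-SVP//B3LYP-D3(BJ)/def2-SVP in the gas phase, in electronic energy, above the separated molecules. A different name brings a 14.6 kcal/mol barrier at M06-2X/6-311+G(d,p)//B3LYP-D3(BJ)/def2-SVP in the gas phase, in electronic energy, above the separated molecules. Then comes a 13.3 kcal/mol barrier at PBE0-D3(BJ)/def2-TZVP//B3LYP-D3(BJ)/def2-SVP in the gas phase, in electronic energy, above the separated molecules. The remaining single point has a 17.4 kcal/mol barrier at ωB97X-D/def2-TZVP//B3LYP-D3(BJ)/def2-SVP in the gas phase, in electronic energy, above the separated molecules.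

What of the energy between the two ends of the step? The geometry's own level has a -57.8 kcal/mol reaction energy at B3LYP-D3(BJ)/def2-SVP in the gas phase, in electronic energy, between the separate, relaxed molecules of the two sides. The same order of names begins with a -48.4 kcal/mol reaction energy at B3LYP/def2-SVP//B3LYP-D3(BJ)/def2-SVP in the gas phase, in electronic energy, between the separate, relaxed molecules of the two sides. Next stands a -57.8 kcal/mol reaction energy at M06-2X/6-311+G(d,p)//B3LYP-D3(BJ)/def2-SVP in the gas phase, in electronic energy, between the separate, relaxed molecules of the two sides. After it comes a -61.7 kcal/mol reaction energy at PBE0-D3(BJ)/def2-TZVP//B3LYP-D3(BJ)/def2-SVP in the gas phase, in electronic energy, between the separate, relaxed molecules of the two sides. The list closes with a -58.5 kcal/mol reaction energy at ωB97X-D/def2-TZVP//B3LYP-D3(BJ)/def2-SVP in the gas phase, in electronic energy, between the separate, relaxed molecules of the two sides.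

How large is each shift in the barrier, measured against the geometry's own level, and in which direction? The dispersion term needs its own statement, and the calculation supplies it: at B3LYP-D3(BJ)/def2-SVP, in electronic energy, the D3(BJ) dispersion term lowers the barrier, counted from the separated molecules, by 7.8 kcal/mol. Now the remaining names, in the same order. In electronic energy in the gas phase, the change from B3LYP-D3(BJ)/def2-SVP to M06-2X/6-311+G(d,p)//B3LYP-D3(BJ)/def2-SVP raises the barrier, counted from the separated molecules, by 2.7 kcal/mol. Next, in electronic energy in the gas phase, the change from B3LYP-D3(BJ)/def2-SVP to PBE0-D3(BJ)/def2-TZVP//B3LYP-D3(BJ)/def2-SVP raises the barrier, counted from the separated molecules, by 1.4 kcal/mol. Finally, in electronic energy in the gas phase, the change from B3LYP-D3(BJ)/def2-SVP to ωB97X-D/def2-TZVP//B3LYP-D3(BJ)/def2-SVP raises the barrier, counted from the separated molecules, by 5.5 kcal/mol.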